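`c1ccc2sc([C:3](C[C@H]3CN4CCC3CC4)=[O:5])cc2c1.[IrH+:7]<-1<-2<-3<-4<-5([O:6]CC[NH:1]1C)<-[c-]1(C)[c]5([c]2([c]3(C)[c]14C)C)C`

Beside the metal I see a hydride, H7, and an amine nitrogen, N1, which carries H1 and a methyl group. Here is the step: `c1ccc2sc([C:3](C[C@H]3CN4CCC3CC4)=[O:5])cc2c1.[IrH+:7]<-1<-2<-3<-4<-5([O:6]CC[NH:1]1C)<-[c-]1(C)[c]5([c]2([c]3(C)[c]14C)C)C>>c1ccc2sc([C@@H:3](C[C@H]3CN4CCC3CC4)[OH:5])cc2c1.[Ir+:7]1<-2<-3<-4<-5([N:1](C)CC[O:6]1)<-[c]1([c-]5(C)[c]4(C)[c]3(C)[c]12C)C`. Energies and structures were obtained with a neural network potential named OrbMol v2. I start with the metal fragment. In the starting complex Ir7 holds pentamethylcyclopentadienyl and an amino alkoxide. An ethylene bridge joins O6 to N1, and both atoms sit on Ir7, which gives a chelate ring. Then I turn to the partner. It is a ketone, with C3 bonded to O5. C3 carries a benzothiophene and a methylene group that leads to a quinuclidine cage. What happens here is the reduction of a carbonyl group by an iridium hydride and the amine bound beside it. As drawn, C3-H7 and O5-H1 form, and Ir7-H7 and N1-H1 break. In the drawn product C3 is a stereocentre in a secondary alcohol, and N1 remains on Ir7 as an amido nitrogen.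

The drawing leaves me some questions. What charge does the whole carry? The whole is neutral, as the charges drawn on the metal and on its ring cancel. Do the partners drift apart? The two molecules form a single complex at the start and at the end. Which side of the ketone meets the metal? The aromatic ring on C3 faces the ring ligand of Ir7, and the opposite arrangement was not computed.

Now the shape. What do I watch first? The bonds that break. Ir7-H7 moves from 1.59 Å at the start to 2.02 Å in the transition state. N1-H1 is 1.02 Å at the start and 1.11 Å in the transition state. How far along are the two hydrogens at the saddle point? At the transition state the hydride lies nearer to carbon than to the metal but still bridges both, and the proton is on the move. The angle N1-H1-O5 measures 167° at the saddle point. What of the new bond to the proton there? No length is given for O5-H1 at the saddle point, where the method is less sure. How does the carbonyl respond? O5-C3 runs from 1.22 Å at the start to 1.33 Å at the transition state and to 1.41 Å at the end. And the chelate? Ir7-N1 is 2.16 Å at the start, 2.11 Å in the transition structure and 1.97 Å at the end. Ir7-O6 moves from 2.08 Å at the start to 2.00 Å at the transition state and to 1.97 Å at the end. I finish with the new bonds. C3-H7 passes from 1.21 Å in the transition state to 1.10 Å at the end. At the end O5-H1 comes to 0.98 Å.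

What does all this cost? OrbMol v2 was fitted to ωB97M-V/def2-TZVPD, and a small network taught at that level on similar steps corrected the electronic energies. Zero-point energy is missing from the electronic energies, while a hydrogen moves in this step. The scale is gas-phase electronic energy, from the starting form. I read off a 19.6 kcal/mol barrier. Just one starting arrangement and conformer of the partners was followed. The step ends 3.0 kcal/mol above its start. I also note a return barrier of 16.6 kcal/mol. Only this one step of the cycle was calculated.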